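The bonds to be made in `CCC[c:1]1nc[cH:3][n:9][n:6]1.C1CC1[C:4]#[CH:5]>>CCC[c:1]1nc[cH:3][cH:5][c:4]1C1CC1.[N:9]#[N:6]` are C1-C4 and C3-C5, and the bonds to be broken are C1-N6 and N9-C3. As drawn, from left to right, this step is a Diels-Alder reaction of a triazine or pyridazine with an alkyne in which dinitrogen leaves in the same kinetic step. From the saddle point the path followed at this level leads down to the aromatic ring and dinitrogen and passes the bicyclic adduct's geometry without stopping at a minimum. The first reactant, `CCC[c:1]1nc[cH:3][n:9][n:6]1`, is a six-membered ring of three nitrogen and three carbon atoms. C1 carries the propyl group and lies between N6 and the unlabelled ring nitrogen. C3 carries one hydrogen and lies between N9 and the unlabelled ring carbon, which also carries one hydrogen. N6 and N9 are neighbours in the ring, and C1 and C3 stand opposite each other across it. The second reactant, `[CH:5]#[C:4]C1CC1`, is a terminal alkyne: C4 carries the cyclopropyl group, C5 carries one hydrogen, and a triple bond joins them. N6 and N9 depart as `N#N`. What is new in `CCC[c:1]1nc[cH:3][cH:5][c:4]1C1CC1` is a six-membered ring with one nitrogen, in which C4 with its cyclopropyl group is bonded to C1 with its propyl group, and C5 and C3, each with one hydrogen, are bonded to each other. Geometries from B3LYP-D3(BJ)/def2-SVP; on them electronic energies in the gas phase, barriers from the separated molecules. +3.3 kcal/mol: by so much this step's barrier moves from B3LYP-D3(BJ)/def2-SVP, 19.9 kcal/mol, to B3LYP-D3(BJ)/def2-TZVP, 23.2 kcal/mol. Computed alike, 296 steps of its class show a median move of +3.5 kcal/mol; between +2.7 kcal/mol and +5.0 kcal/mol fall eight of ten moves: this step lies inside that span. The class's median added to the barrier at B3LYP-D3(BJ)/def2-SVP estimates the barrier at B3LYP-D3(BJ)/def2-TZVP for a next step computed alike, 1.5 kcal/mol being the allowance: for eight of ten or more of the counted steps the allowance was enough. Left as it stands, this step's 19.9 kcal/mol at B3LYP-D3(BJ)/def2-SVP lies 3.3 kcal/mol from its barrier at B3LYP-D3(BJ)/def2-TZVP; once the median is added the distance is 0.2 kcal/mol (the sum: 23.4 kcal/mol): within the allowance. This step is one of the 296 steps counted.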